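`O=CC[C:9]1([Cl:1])[N:8]=[N:6]1>>O=CC[C:9][Cl:1].[N:8]#[N:6]`

`FC(F)(F)OC[C:9]1([Cl:1])[N:8]=[N:6]1>>FC(F)(F)OC[C:9][Cl:1].[N:8]#[N:6]`

One class holds both reactions shown: taken from left to right as drawn, either one is a loss of dinitrogen from a diazirine to a carbene.

One swap separates the two drawings: the formyl member has a formyl group where the trifluoromethoxy member has a trifluoromethoxy group. Left-hand side of each: one molecule, a diazirine with its three-membered ring. Ring carbon is C9, ring nitrogens are N8 and N6, and C9 also carries Cl1 and a methylene carbon. Right-hand side of each: two separate molecules, the carbene and dinitrogen. For both members, C9-N8 and C9-N6 break, so C9 is bonded to Cl1 and the methylene carbon alone on the right-hand side, and N8 and N6 make up a molecule of their own. N8-N6 is double on the left-hand side and triple on the right-hand side. Note for later: no bond joins two atoms that were unbonded on the left-hand side. Now the swapped group. It stands on none of C9, N8 and N6. In the formyl member the formyl carbon is bonded to the methylene carbon; in the trifluoromethoxy member the oxygen of the trifluoromethoxy group is bonded to it. That methylene carbon is bonded to C9, which puts the group next to C9, two bonds from it, on the left-hand side and on the right-hand side alike.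

Two reaction energies within 1.0 kcal/mol of each other are too close to call; otherwise the more negative one is named as the lower; what is compared throughout is the electronic reaction energy at B3LYP-D3(BJ)/def2-SVP; right-hand side less left-hand side, taken between the separate, relaxed molecules of the two sides: that is either member's reaction energy; the same structures, those optimised in the gas phase, are used in both media.

In the gas phase the reaction energy of the formyl member is 14.6 kcal/mol and that of the trifluoromethoxy member 11.7 kcal/mol; the difference comes to 2.9 kcal/mol, and the lower value belongs to the trifluoromethoxy member.

For the reaction energy in a conductor-like polarizable continuum model of acetonitrile the calculation returns 13.2 kcal/mol for the formyl member and 9.7 kcal/mol for the trifluoromethoxy member, so that the trifluoromethoxy member lies 3.5 kcal/mol lower.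

Subtracting the formyl member's reaction energy from the trifluoromethoxy member's gives the energy of a formal exchange: the trifluoromethoxy member's reaction forwards, the formyl member's backwards.

From the gas phase to the conductor-like model of acetonitrile, -1.4 kcal/mol is the shift of the formyl member's reaction energy and -2.0 kcal/mol that of the trifluoromethoxy member's; the difference reads -2.9 kcal/mol in the gas phase and -3.5 kcal/mol in the conductor-like model of acetonitrile and so changes by 0.6 kcal/mol.

In this class, where 75 pairs of 57 reactions are counted, one reaction energy shifts by 1.6 kcal/mol and a pair's difference by 0.3 kcal/mol (median sizes); in eight pairs out of ten the difference changes by 0.5 kcal/mol at most; for the 55 pairs that can be ranked in the gas phase, the ranking in the conductor-like model of acetonitrile is the same in 53, reversed in none and too close to call in 2; this pair was itself counted.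

For one more pair from the class, no correction is applied: the difference in the gas phase is taken over in the conductor-like model of acetonitrile, and eight times out of ten that misses by 0.5 kcal/mol or less; in 53 of the 55 ranked pairs the lower member stays the same; one reaction energy alone shifts by 1.6 kcal/mol in the median, at least double the 0.3 kcal/mol of a difference; the counts compare one setting with the other and give no verdict on the continuum model.

In this pair the difference changes by 0.6 kcal/mol, outside the rule's 0.5 kcal/mol; in the gas phase as in the conductor-like model of acetonitrile, the lower reaction energy belongs to the trifluoromethoxy member.

How often such an estimate holds was counted on some computed cases of the class; for further cases it may hold less often.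

B3LYP-D3(BJ)/def2-SVP puts the gas-phase reaction energies too high: on the same geometries ωB97M-V/def2-TZVP gives +8.9 kcal/mol for the formyl member and +5.5 kcal/mol for the trifluoromethoxy member.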